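`COC(=O)C[C@:8]1(c2ccccc2)[CH2:7][C:6](=O)[O:5]1`

The bonds to look at are C7-C6 and C8-O5, in the reaction `COC(=O)C[C@:8]1(c2ccccc2)[CH2:7][C:6](=O)[O:5]1>>COC(=O)C[C:8](c1ccccc1)=[CH2:7].O=[C:6]=[O:5]`.

The step drawn here, read from left to right, is a loss of carbon dioxide from a beta-lactone ([2+2] cycloreversion to an alkene).

The reactant, `COC(=O)C[C@:8]1(c2ccccc2)[CH2:7][C:6](=O)[O:5]1`, is built on a four-membered ring of three carbons and one oxygen. The ring runs from O5 to C6, on to C7, on to C8, and closes back on O5. C6 is the carbonyl carbon of the lactone, with a second oxygen doubly bonded to it outside the ring. C7 is a ring methylene with two hydrogens. C8 carries four different partners: O5, C7, a phenyl ring and a methylene group that leads on to a methyl ester. The drawing marks C8 as a stereocentre.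

The product side has two separate molecules. One is carbon dioxide, `O=[C:6]=[O:5]`, made up of C6, O5 and the carbonyl oxygen of the lactone. The other is `[CH2:7]=[C:8](CC(=O)OC)c1ccccc1`, a methyl ester that carries a terminal alkene, with C7 as the methylene end. C7-C6 breaks, which cuts the carbon of the carbon dioxide away from the ring methylene. C8-O5 breaks, and C8 has no oxygen on it on the product side. C7-C8 rises to a double bond. O5-C6 rises to a double bond as well, and C6 ends up with two double bonds to oxygen. C8 has three partners on the product side and is no stereocentre there.

Reaction energies are differences between the separate, relaxed molecules of the two sides; the energies are electronic, in the gas phase; one set of geometries, optimised at B3LYP-D3(BJ)/def2-SVP, serves both levels. For this step the calculation gives a reaction energy of -7.1 kcal/mol at B3LYP-D3(BJ)/def2-SVP and of -13.0 kcal/mol at B3LYP-D3(BJ)/def2-TZVP: a shift of -5.9 kcal/mol. Within the class, over 172 counted steps, the shift has a median of -6.0 kcal/mol, eight of ten from -6.7 kcal/mol to -5.1 kcal/mol; this step, one of those counted, lies inside that span. With a further step of this class in hand, its reaction energy at B3LYP-D3(BJ)/def2-SVP less 6.0 kcal/mol stands for the one at B3LYP-D3(BJ)/def2-TZVP, allowing 0.9 kcal/mol, as far as that span reaches from the median; it is the shift's spread that the margin measures: how near either level comes to the true value is another matter. Worked on this step, -7.1 kcal/mol less 6.0 kcal/mol makes -13.1 kcal/mol, against -13.0 kcal/mol at B3LYP-D3(BJ)/def2-TZVP; 0.1 kcal/mol apart, inside the margin.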